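Which bonds have to be made and broken in `CC(C)O[C:6]1=[CH:1][CH:3]=[C:5](C)[CH2:2][S:9](=O)(=O)[CH2:4]1>>CC(C)O[C:6](/[CH:1]=[CH:3]\[C:5](C)=[CH2:2])=[CH2:4].O=[S:9]=O`, and how high is the barrier of that step?

C4-S9 and C2-S9 have to break.

The step drawn here, read from left to right, is a cheletropic loss of sulfur dioxide from a 2,7-dihydrothiepine 1,1-dioxide to a hexa-1,3,5-triene whose middle double bond is cis along the chain.

No bond forms between atoms that were apart in the reactant, so let us take the reactant slowly. It is a seven-membered ring, running C6, C1, C3, C5, C2, S9, C4 and back to C6. S9 carries two oxygens and is held in the ring by the two bonds that break, one to the methylene carbon C4 and one to the methylene carbon C2. C4 is joined to C6, which bears the isopropoxy group; C2 is joined to C5, which bears a methyl group. The ring's two double bonds are C6-C1 and C3-C5, linked through the single bond C1-C3. In the step, C4-C6, C5-C2 and C1-C3 each rise to a double bond, while C6-C1 and C3-C5 each drop to a single bond. The new chain ends in C4 and C2 as methylene ends, and S9 leaves bearing its two oxygens.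

Counted from the reactant at its lowest located minimum: electronic energies, gas phase, geometries from B3LYP-D3(BJ)/def2-SVP throughout.

The barrier of this step: 34.1 kcal/mol at M06-2X/def2-TZVP; 36.5 kcal/mol at ωB97M-V/def2-TZVP; the move, +2.4 kcal/mol.

Over 109 steps of the class, computed alike, that change has a median of +2.7 kcal/mol; its middle eight tenths run from +2.5 kcal/mol to +3.0 kcal/mol: this step lies under the lower end of that span.

In eight of ten or more of these steps the class's median, added to the barrier at M06-2X/def2-TZVP, gave the barrier at ωB97M-V/def2-TZVP to within 0.3 kcal/mol: on a next step of the class computed alike allow for that much.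

Taken as it is, this step's barrier at M06-2X/def2-TZVP misses the one at ωB97M-V/def2-TZVP by 2.4 kcal/mol; the sum with the median, 36.8 kcal/mol, is 0.3 kcal/mol off, within the allowance; the allowance is the greater distance from the median to an end of the span, so a step past the end nearer the median may still lie within it.

This step is itself among the 109 steps counted.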